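Exam question: how high is the barrier of the step `C[Se@@:3](=[O:6])[C:1](C)(C)[CH2:9]C#N>>C[Se:3][OH:6].C[C:1](C)=[CH:9]C#N`, and how far does that number differ from one level of theory to another?

Answer: the bond H9-O6 forms, while H9-C9 and C1-Se3 break. In the reactant `C[Se@@:3](=[O:6])[C:1](C)(C)[CH2:9]C#N`, Se3 carries a methyl group, the oxygen O6 and the carbon C1. C1 carries two methyl groups and is bonded to C9, and C9 bears the cyano group and H9. H9 passes from C9 to O6, Se3-O6 drops to a single bond, and C9-C1 rises to a double bond. The two products are `C[Se]O` and `CC(C)=CC#N`. As drawn, from left to right, this step is a selenoxide syn elimination.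

The saddle point and the minima on both sides were optimised at B3LYP-D3(BJ)/def2-SVP, and each other level is a single point on those structures. Three questions are open. How high does the saddle point stand above the reactant at the level of the optimisation? What reaction energy lies between the separate molecules? How far do these numbers differ at the other levels, taken one name after another?

What follows is electronic energy at B3LYP-D3(BJ)/def2-SVP in the gas phase, with each barrier counted from the reactant at its lowest located minimum, wherever nothing else is named. For this step the calculation yields an 11.9 kcal/mol barrier at B3LYP-D3(BJ)/def2-SVP in the gas phase, in electronic energy, above the reactant at its lowest located minimum. Between the two sides lies a reaction energy of -2.5 kcal/mol at B3LYP-D3(BJ)/def2-SVP in the gas phase, in electronic energy, between the separate, relaxed molecules of the two sides.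

The next name is B3LYP/def2-SVP, which has the same basis set as the level of the optimisation. Here the saddle point stands at an 11.3 kcal/mol barrier at B3LYP/def2-SVP//B3LYP-D3(BJ)/def2-SVP in the gas phase, in electronic energy, above the reactant at its lowest located minimum. The two sides are separated by a reaction energy of -12.2 kcal/mol at B3LYP/def2-SVP//B3LYP-D3(BJ)/def2-SVP in the gas phase, in electronic energy, between the separate, relaxed molecules of the two sides. With B3LYP-D3(BJ)/def2-SVP as the reference, B3LYP/def2-SVP//B3LYP-D3(BJ)/def2-SVP moves the barrier, counted from the reactant at its lowest located minimum, by no more than 0.6 kcal/mol, in electronic energy in the gas phase: the two values count as about the same.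

Now the basis set changes, with B3LYP-D3(BJ)/def2-TZVP. The step now has a 14.6 kcal/mol barrier at B3LYP-D3(BJ)/def2-TZVP//B3LYP-D3(BJ)/def2-SVP in the gas phase, in electronic energy, above the reactant at its lowest located minimum. Its two sides are separated by a reaction energy of -2.9 kcal/mol at B3LYP-D3(BJ)/def2-TZVP//B3LYP-D3(BJ)/def2-SVP in the gas phase, in electronic energy, between the separate, relaxed molecules of the two sides. With B3LYP-D3(BJ)/def2-SVP as the reference, B3LYP-D3(BJ)/def2-TZVP//B3LYP-D3(BJ)/def2-SVP gives a barrier, counted from the reactant at its lowest located minimum, that is 2.7 kcal/mol higher, in electronic energy in the gas phase.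

One name remains. The single point on the saddle point comes to an 18.5 kcal/mol barrier at ωB97X-D/def2-TZVP//B3LYP-D3(BJ)/def2-SVP in the gas phase, in electronic energy, above the reactant at its lowest located minimum. For the two sides it yields a reaction energy of -1.7 kcal/mol at ωB97X-D/def2-TZVP//B3LYP-D3(BJ)/def2-SVP in the gas phase, in electronic energy, between the separate, relaxed molecules of the two sides. With B3LYP-D3(BJ)/def2-SVP as the reference, ωB97X-D/def2-TZVP//B3LYP-D3(BJ)/def2-SVP gives a barrier, counted from the reactant at its lowest located minimum, that is 6.6 kcal/mol higher, in electronic energy in the gas phase.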